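For the step `O(C([C@@]1(N(c2ccc(cc2)/N=N/c2ccc(Cl)cc2)[C@H]1c1ccc(cc1)N(C)C)[C:6]([O:1][CH2:9][CH:8]=[CH2:2])=[CH2:4])=O)CC>>N(=N\c1ccc(N2[C@H]([C@]2([C:6](=[O:1])[CH2:4][CH2:2][CH:8]=[CH2:9])C(OCC)=O)c2ccc(cc2)N(C)C)cc1)/c1ccc(Cl)cc1`, how high does the barrier lie, and how long are C2-C4 and C9-O1 at the saddle?

The forecaster thought of a single concerted shift on seeing the structures. It reasoned that the new carbonyl at C6-O1 would supply a strong driving force. It reasoned that the gas phase would offer the transition state hardly any stabilisation of charge, and it judged that this would keep the barrier up. The forecaster judged that the unsubstituted allyl fragment and the bare methylene at C4 would leave both termini free of hindrance. In the forecaster's view the aziridine at C6 should lower the barrier modestly. It reasoned that this ring should stabilise the developing carbonyl-like fragment. The ring's bent bonds should help slightly, while the ester group should withdraw electron density and offset part of that. The forecaster concluded that the barrier should come out below that of the parent ether. The forecaster pictured a dissociative transition state, with the breaking of C9-O1 ahead of the making of C2-C4. It reasoned that stabilisation at C6 would favour slightly more cleavage on the oxygen side. It expected C9-O1 to be stretched and C2-C4 to remain long.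

In kind, the step is the Claisen rearrangement of an allyl enol ether.

In the reactant, O1 joins C6 to the allyl chain of C9, C8 and C2, and C6 is doubly bonded to the methylene C4. The ring carbon attached to C6 bears the ester group, the ring's other carbon bears the aminophenyl group, and the ring nitrogen bears the azoarene. Between the two drawn structures C2-C4 forms and C9-O1 breaks. C6-C4 becomes a single bond, O1-C6 becomes a double bond, C2-C8 turns into a single bond and C8-C9 becomes double.

The neural network potential OrbMol v2 supplied both geometries and energies. Gas-phase electronic energy is meant, counted from the minimum at the start of the path.

This step has a barrier that comes to 33.8 kcal/mol. The blind forecast of 27.0 kcal/mol for the barrier was 6.8 kcal/mol too low. For the step as a whole, the calculation puts a reaction energy that comes to -17.8 kcal/mol between the minima at either end. The path was traced from one initial conformer.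

Next come the bonds themselves. The bond orders are Wiberg's, taken from GFN2-xTB. The computed structure sets a C9-O1 bond order of 0.45 at the saddle beside a C2-C4 bond order of 0.35. The structure also has a C6-C4 bond order of 1.46 and a C2-C8 bond order of 1.54. Alongside these stand an O1-C6 bond order of 1.37 and a C8-C9 bond order of 1.38.

Turning to the breaking bond, the optimised structures have C9-O1 of length 1.42 Å in the path's first minimum and C9-O1 at 1.89 Å in the transition structure. The forecast of 1.95 Å for C9-O1 lay 0.06 Å too long. For the forming bond, they have C2-C4 measuring 1.54 Å in the path's last minimum and C2-C4 at 2.22 Å at the saddle. The forecast of 2.30 Å for C2-C4 ended up 0.08 Å too long. The potential approximates ωB97M-V in def2-TZVPD. To agree with DFT on steps of this kind, the energy of the saddle point was lowered by three tenths of a kcal/mol.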